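`COC(OC)[CH2:2][S:3][S@:8](C(C)C)=[O:7]`

I start with the bonds: H2-O7 has to be made, while H2-C2 and S3-S8 have to be broken, in `COC(OC)[CH2:2][S:3][S@:8](C(C)C)=[O:7]>>COC(OC)[CH:2]=[S:3].CC(C)[S:8][OH:7]`. I read the left side. C2 carries S3 and H2, and its other neighbour is the carbon with the two methoxy groups. S3 is joined to S8. S8 carries O7 and an isopropyl group. H2 has to travel from C2 to O7. C2-S3 rises to a double bond. S8-O7 drops to a single bond. That gives me two molecules on the right.

The step drawn here, read from left to right, is a syn elimination of a thiosulfinate over five centres, giving a thiocarbonyl compound and a sulfenic acid.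

At the saddle point the reacting atoms C2, S3, S8, O7 and H2 form a ring of five atoms. I fix the geometries now: the saddle point and the minima on both sides are optimised at B3LYP-D3(BJ)/def2-SVP, in gas phase. Every other level is a single point on those geometries. How high is the barrier? What does each other level do to that number? And what is the reaction energy at each of them?

Unless something else is named, an energy here is an electronic energy at B3LYP-D3(BJ)/def2-SVP in the gas phase and a barrier is counted from the reactant at its lowest located minimum.

I take the shifts in a fixed order, beginning with a change of basis set alone. Set against B3LYP-D3(BJ)/def2-SVP, B3LYP-D3(BJ)/6-31G(d)//B3LYP-D3(BJ)/def2-SVP raises the barrier, counted from the reactant at its lowest located minimum, by 2.9 kcal/mol; both barriers are in electronic energy in the gas phase. Now I keep the basis set and change the functional. Set against B3LYP-D3(BJ)/def2-SVP, ωB97X-D/def2-SVP//B3LYP-D3(BJ)/def2-SVP raises the barrier, counted from the reactant at its lowest located minimum, by 2.0 kcal/mol; both barriers are in electronic energy in the gas phase. I stay with that functional and take another basis set. Set against B3LYP-D3(BJ)/def2-SVP, ωB97X-D/6-311+G(d,p)//B3LYP-D3(BJ)/def2-SVP raises the barrier, counted from the reactant at its lowest located minimum, by 3.3 kcal/mol; both barriers are in electronic energy in the gas phase. Next I take a third functional, on the basis set of my opening shift. Set against B3LYP-D3(BJ)/def2-SVP, M06-2X/6-31G(d)//B3LYP-D3(BJ)/def2-SVP raises the barrier, counted from the reactant at its lowest located minimum, by 3.6 kcal/mol; both barriers are in electronic energy in the gas phase. A fourth functional comes with a basis set of its own. Set against B3LYP-D3(BJ)/def2-SVP, PBE0-D3(BJ)/def2-TZVP//B3LYP-D3(BJ)/def2-SVP raises the barrier, counted from the reactant at its lowest located minimum, by 5.5 kcal/mol; both barriers are in electronic energy in the gas phase.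

Now the barriers themselves, in the same order. My reference is a 19.4 kcal/mol barrier above the reactant at its lowest located minimum, in electronic energy at B3LYP-D3(BJ)/def2-SVP in the gas phase. Beside it I write a 22.3 kcal/mol barrier above the reactant at its lowest located minimum, in electronic energy at B3LYP-D3(BJ)/6-31G(d)//B3LYP-D3(BJ)/def2-SVP in the gas phase. Then comes a 21.4 kcal/mol barrier above the reactant at its lowest located minimum, in electronic energy at ωB97X-D/def2-SVP//B3LYP-D3(BJ)/def2-SVP in the gas phase. The next line in my notes is a 22.7 kcal/mol barrier above the reactant at its lowest located minimum, in electronic energy at ωB97X-D/6-311+G(d,p)//B3LYP-D3(BJ)/def2-SVP in the gas phase. I add a 23.0 kcal/mol barrier above the reactant at its lowest located minimum, in electronic energy at M06-2X/6-31G(d)//B3LYP-D3(BJ)/def2-SVP in the gas phase. The row closes with a 24.9 kcal/mol barrier above the reactant at its lowest located minimum, in electronic energy at PBE0-D3(BJ)/def2-TZVP//B3LYP-D3(BJ)/def2-SVP in the gas phase.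

One question is still open: what separates the two sides of the step? The calculation has a reaction energy of 22.0 kcal/mol between the separate, relaxed molecules of the two sides, in electronic energy at B3LYP-D3(BJ)/def2-SVP in the gas phase. I put next to it a reaction energy of 23.4 kcal/mol between the separate, relaxed molecules of the two sides, in electronic energy at B3LYP-D3(BJ)/6-31G(d)//B3LYP-D3(BJ)/def2-SVP in the gas phase. Then I write down a reaction energy of 18.2 kcal/mol between the separate, relaxed molecules of the two sides, in electronic energy at ωB97X-D/def2-SVP//B3LYP-D3(BJ)/def2-SVP in the gas phase. After that stands a reaction energy of 15.4 kcal/mol between the separate, relaxed molecules of the two sides, in electronic energy at ωB97X-D/6-311+G(d,p)//B3LYP-D3(BJ)/def2-SVP in the gas phase. My notes go on with a reaction energy of 19.8 kcal/mol between the separate, relaxed molecules of the two sides, in electronic energy at M06-2X/6-31G(d)//B3LYP-D3(BJ)/def2-SVP in the gas phase. I finish with a reaction energy of 30.4 kcal/mol between the separate, relaxed molecules of the two sides, in electronic energy at PBE0-D3(BJ)/def2-TZVP//B3LYP-D3(BJ)/def2-SVP in the gas phase. Outside that comparison, ωB97M-V/def2-TZVP, which benchmarks usually find more accurate, gives this step a barrier of 27.9 kcal/mol and a reaction energy of +24.9 kcal/mol on the same geometries.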